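`CC[CH:8]=[N+:2]=[N-:7].C[C:9]#[C:6]C1OCCO1`

Student: What happens to the barrier of this cycloaddition when the group on C6 is a 1,3-dioxolan-2-yl ring in one case and a (methoxycarbonyl)methyl chain in the other?

Tutor: Begin with the structures. Take the reaction as drawn for one member: `CC[CH:8]=[N+:2]=[N-:7].C[C:9]#[C:6]C1OCCO1>>CC[C@H:8]1[N:2]=[N:7][C:9](C)=[C:6]1C1OCCO1`. The diazo carbon C8 carries an ethyl group and a hydrogen, N7 is the terminal nitrogen, and the alkyne carbon C9 carries a methyl group. On C6 stands the dioxolane ring, and the ring carbon bonded to C6 bears two oxygens. The other member has `COC(=O)C[C:6]#[C:9]C` as its alkyne: here C6 is bonded to a methylene that bears the ester group. C8-C6 and N7-C9 are the new bonds, and they close a ring of five atoms. The group that varies therefore sits directly on an atom that gains a bond.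

The forecaster reasoned that C8 is the nucleophilic end of the dipole. It expected the group on C6 to matter most. It expected the ester group to withdraw only weakly by induction through the methylene. It expected the two oxygens of the dioxolane ring to withdraw more strongly, right at C6. It judged that this effect would outweigh the cost of branching at the ring carbon. It expected the 1,3-dioxolan-2-yl member to have the lower barrier, and it guessed a figure for the gap.

In what follows, energies are given in electronic energy at ωB97M-V/def2-TZVP//B3LYP-D3(BJ)/def2-SVP in the gas phase and a barrier is counted from the complex of the two partners, unless something else is named. On the order of the two members, the blind forecast that the 1,3-dioxolan-2-yl member would have the lower barrier holds: the barrier in electronic energy above the complex of the two partners at ωB97M-V/def2-TZVP//B3LYP-D3(BJ)/def2-SVP in the gas phase for the 1,3-dioxolan-2-yl member, 17.7 kcal/mol, is lower than that for the (methoxycarbonyl)methyl member, 19.6 kcal/mol. The blind forecast of 1.5 kcal/mol for the gap by which the 1,3-dioxolan-2-yl member would lie below the other, both barriers taken in electronic energy above the complex of the two partners at ωB97M-V/def2-TZVP//B3LYP-D3(BJ)/def2-SVP in the gas phase, came out 0.4 kcal/mol too small, which counts as a hit. Put as one comparison, the barrier in electronic energy above the complex of the two partners at ωB97M-V/def2-TZVP//B3LYP-D3(BJ)/def2-SVP in the gas phase of the 1,3-dioxolan-2-yl member lies 1.9 kcal/mol below that of the (methoxycarbonyl)methyl member.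

Now look at the two transition states. The bond orders are of Wiberg's kind, in the IAO basis and the charges are IAO charges, at B3LYP-D3(BJ)/def2-SVP. The two members are about the same in the C8-C6 distance, the N7-C9 distance, the charge on C8, the charge on N7 and the charge on C9, all at the transition state. On C6, the atom that carries the varied group, the charge on C6 at the transition state of the (methoxycarbonyl)methyl member, -0.11 e, is more positive than that at the transition state of the 1,3-dioxolan-2-yl member, -0.15 e. For the place of each transition state on the path, the transition state is early in both members. At the end of the step, the reaction energy in electronic energy between the minima at the two ends of the path at ωB97M-V/def2-TZVP//B3LYP-D3(BJ)/def2-SVP in the gas phase for the (methoxycarbonyl)methyl member, -55.4 kcal/mol, and that for the 1,3-dioxolan-2-yl member, -56.0 kcal/mol, are about the same.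

A second pair of barriers lets you compare for yourself. The 1,3-dioxolan-2-yl member has a barrier of 15.7 kcal/mol in electronic energy above the complex of the two partners at B3LYP-D3(BJ)/def2-SVP in the gas phase for the 1,3-dioxolan-2-yl member. The (methoxycarbonyl)methyl member has a barrier of 17.6 kcal/mol in electronic energy above the complex of the two partners at B3LYP-D3(BJ)/def2-SVP in the gas phase for the (methoxycarbonyl)methyl member.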